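Which bonds have to be made and broken in `CN(C)C(=O)[CH2:6][CH2:4][N+:9](C)(C)[O-:2]>>CN(C)C(=O)[CH:6]=[CH2:4].C[N:9](C)[OH:2]`, and what barrier does the calculation give for this step? The step drawn here, read from left to right, is a Cope elimination.

H6-O2 has to form, while H6-C6 and C4-N9 have to break, and C6-C4 rises to a double bond. The reactant `CN(C)C(=O)[CH2:6][CH2:4][N+:9](C)(C)[O-:2]` is a single neutral molecule with an amine oxide at one end and a dimethylamide group at the other. N9 carries a formal positive charge and four substituents: O2, C4 and two methyl groups. O2 carries the formal negative charge and is bonded to N9 alone. C4 is a methylene carbon between N9 and C6. C6 is a second methylene carbon; it bears H6, one further hydrogen, C4 and the carbonyl carbon of the dimethylamide group. The reacting atoms make a chain: O2 is bonded to N9, N9 to C4, C4 to C6 and C6 to H6. H6 is the hydrogen that passes from C6 to O2. The amide nitrogen, its two methyl groups and the carbonyl oxygen take part in none of these bond changes.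

Two uncharged molecules leave the step. `[CH2:4]=[CH:6]C(=O)N(C)C` has the new C6-C4 double bond, with C6 bearing one hydrogen and the carbonyl carbon, and C4 as a methylene end. `C[N:9](C)[OH:2]` has the new H6-O2 bond, with N9 neutral and bearing O2 and two methyl groups.

Barriers from the reactant at its lowest located minimum, in electronic energy, in the gas phase, on geometries optimised at B3LYP-D3(BJ)/def2-SVP. -0.2 kcal/mol: by so much this step's barrier moves from M06-2X/def2-TZVP, 16.7 kcal/mol, to ωB97M-V/def2-TZVP, 16.5 kcal/mol. The 58 steps of its class computed alike show -0.7 kcal/mol in the median for that change, eight of ten between -1.0 kcal/mol and 0.0 kcal/mol: this step lies inside that span. In eight of ten or more of these steps the class's median, added to the barrier at M06-2X/def2-TZVP, gave the barrier at ωB97M-V/def2-TZVP to within 0.7 kcal/mol: on a next step of the class computed alike allow for that much. For this step too the sum came within the allowance: 16.0 kcal/mol, 0.5 kcal/mol from its barrier at ωB97M-V/def2-TZVP; without the median added the miss is 0.2 kcal/mol; this step is itself among the 58 steps counted.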